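In `CS[c:8]1o[cH:3][cH:4][cH:7]1.COC(=O)C[CH:2]=[O:1]>>COC(=O)C[C@H:2]1[C@@:8]2(SC)O[C@H:3]([CH:4]=[CH:7]2)[O:1]1`, C8 of the furan ring carries a methylthio group and is bonded to the ring oxygen, and C3 is the other carbon bonded to that oxygen, bearing a hydrogen. C2 is the aldehyde carbon, double-bonded to O1 and joined to a methylene group that leads on to the methyl ester. Two bonds form, C8-C2 and C3-O1, and the former ring oxygen bridges C8 and C3 in the product. C2-O1 drops to a single bond, and C7-C4 rises to a double bond. The transition state is exo, and its reacting atoms form a ring of six atoms.

The step drawn here, read from left to right, is a hetero-Diels-Alder reaction of a diene with a heterodienophile.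

The forecaster reasoned that a carbonyl would be a poor partner here. It reasoned that furan would be a reluctant diene, since the ring would have to sacrifice its stabilization. The forecaster thought that the two oxygens on C3 and the sulfur-bearing centre would stabilize the product. It expected the lost ring stabilization and the bicyclic framework to offset much of that gain, and it expected the reaction to release energy on balance.

For the numbers, the level is ωB97M-V/def2-TZVP//B3LYP-D3(BJ)/def2-SVP in the gas phase, the energies are given in electronic energy and a barrier is counted from the separated molecules, unless something else is named. The calculation finds a barrier of 27.3 kcal/mol above the separated molecules, in electronic energy at ωB97M-V/def2-TZVP//B3LYP-D3(BJ)/def2-SVP in the gas phase. Concerning the height of the saddle point, the blind forecast of 26.0 kcal/mol for the barrier in electronic energy above the separated molecules at ωB97M-V/def2-TZVP//B3LYP-D3(BJ)/def2-SVP in the gas phase turned out 1.3 kcal/mol too low, which counts as a hit.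

Zero-point energy enters next, with a barrier of 29.4 kcal/mol above the separated molecules, in electronic energy with zero-point energy at ωB97M-V/def2-TZVP//B3LYP-D3(BJ)/def2-SVP in the gas phase. Enthalpy then comes in with a barrier of 28.4 kcal/mol above the separated molecules, in enthalpy at ωB97M-V/def2-TZVP//B3LYP-D3(BJ)/def2-SVP in the gas phase. Free energy brings a barrier of 44.5 kcal/mol above the separated molecules, in free energy (harmonic, 1 atm) at ωB97M-V/def2-TZVP//B3LYP-D3(BJ)/def2-SVP in the gas phase. The treatment of low modes after Grimme gives each vibration an entropy between that of a harmonic oscillator and that of a free rotor, closer to the rotor the softer the vibration, and it leaves zero-point energy and enthalpy harmonic. That treatment yields a barrier of 44.5 kcal/mol above the separated molecules, in free energy (low modes after Grimme, 1 atm) at ωB97M-V/def2-TZVP//B3LYP-D3(BJ)/def2-SVP in the gas phase. Under the other standard state, the Grimme treatment comes to a barrier of 42.6 kcal/mol above the separated molecules, in free energy (low modes after Grimme, 1 M) at ωB97M-V/def2-TZVP//B3LYP-D3(BJ)/def2-SVP in the gas phase.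

The structures now stay fixed while the method varies. In the calculation, keeping the structures of the saddle point and of the minima on both sides as B3LYP-D3(BJ)/def2-SVP gave them, the barrier in electronic energy above the separated molecules in the gas phase is 23.6 kcal/mol at B3LYP-D3(BJ)/def2-SVP, 29.9 kcal/mol at B3LYP-D3(BJ)/def2-TZVP, 26.8 kcal/mol at M06-2X/6-311+G(d,p), 25.3 kcal/mol at PBE0-D3(BJ)/def2-TZVP and 27.3 kcal/mol at ωB97M-V/def2-TZVP.

Continuum media come at the end of the comparison. With the first of them, going from the gas phase to the SMD (solvation model based on density) continuum model of acetonitrile at B3LYP-D3(BJ)/def2-SVP, in electronic energy, raises the barrier, counted from the separated molecules, by 2.0 kcal/mol. Turning to the other solvent, going from the gas phase to the SMD (solvation model based on density) continuum model of toluene at B3LYP-D3(BJ)/def2-SVP, in electronic energy, raises the barrier, counted from the separated molecules, by 1.6 kcal/mol.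

The path closes with a reaction energy that comes to 8.4 kcal/mol between the minima at the two ends of the path, in electronic energy at ωB97M-V/def2-TZVP//B3LYP-D3(BJ)/def2-SVP in the gas phase. The separated molecules show a reaction energy that comes to -0.2 kcal/mol between the separate, relaxed molecules of the two sides, in electronic energy at ωB97M-V/def2-TZVP//B3LYP-D3(BJ)/def2-SVP in the gas phase. The blind forecast of -7.0 kcal/mol for the reaction energy in electronic energy between the separate, relaxed molecules of the two sides at ωB97M-V/def2-TZVP//B3LYP-D3(BJ)/def2-SVP in the gas phase turned out 6.8 kcal/mol too low.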